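The step as drawn brings together a chlorine atom on one reacting carbon and an amide group on another: `Cl/[CH:8]=[CH:6]\[CH:1]=[CH2:4].CNC(=O)[CH:2]=[CH2:9]>>CNC(=O)[C@@H:2]1[C@H:8](Cl)[CH:6]=[CH:1][CH2:4][CH2:9]1`. The step drawn here, read from left to right, is a Diels-Alder reaction.

The four-carbon partner, `[CH2:4]=[CH:1]/[CH:6]=[CH:8]\Cl`, is a chlorinated diene with the chain C8, C6, C1, C4. Chlorine is the one substituent on this chain, and it stands on C8, a terminal carbon of the diene; the other terminus, C4, is an unsubstituted methylene end. As drawn, the double bond between C6 and C8 carries chlorine and C1 on the same side. C6 and C1 each bear one hydrogen and are joined by a single bond. The second partner, `[CH2:9]=[CH:2]C(=O)NC`, is the amide of acrylic acid with a methyl group on nitrogen. Its double bond links C2 and C9. C2 bears the carbonyl carbon of the amide and one hydrogen, and C9 is a methylene end with no substituent.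

Two bonds form: C4-C9 forms between the two methylene ends, and C8-C2 forms between the carbon bearing chlorine and the carbon bearing the amide group. Within the diene chain, C1-C6 rises to a double bond, C4-C1 drops to a single bond, and C6-C8 drops to a single bond. In the other partner, C9-C2 drops to a single bond. At the saddle point the reacting atoms form a ring of six atoms; the shape is exo, with the diene s-cis. The product is a cyclohexene whose sole ring double bond lies between C1 and C6, with chlorine on C8 and the amide group on the neighbouring ring carbon C2, each of these two carbons now a stereocentre as drawn.

Gas phase, electronic energies, barriers from the separated molecules; the geometries come from B3LYP-D3(BJ)/def2-SVP. At B3LYP-D3(BJ)/def2-SVP this step's barrier is 18.1 kcal/mol, at B3LYP-D3(BJ)/def2-TZVP 22.7 kcal/mol: a move by +4.6 kcal/mol. That move has a median of +4.1 kcal/mol in its class (3,831 steps computed alike) and runs from +3.3 kcal/mol to +5.1 kcal/mol in eight of ten: this step lies inside that span. In eight of ten or more of these steps the class's median, added to the barrier at B3LYP-D3(BJ)/def2-SVP, gave the barrier at B3LYP-D3(BJ)/def2-TZVP to within 1.0 kcal/mol: on a next step of the class computed alike allow for that much. Held against this step: the sum, 22.2 kcal/mol, lies 0.5 kcal/mol from the barrier at B3LYP-D3(BJ)/def2-TZVP, 22.7 kcal/mol: inside the allowance.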